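Take a look at the reaction as drawn, and keep your eye on the labels: `COC(=O)Oc1ccc(/[C:8](=[N:4]\C)[N:2]=[N+:7]=[N-:3])cc1>>COC(=O)Oc1ccc(-[c:8]2[n:4](C)[n:3][n:7][n:2]2)cc1`. What sits on the reacting atoms? C8 carries the benzene ring, whose para position holds the methyl carbonate group. C8 is also double-bonded to N4, and N4 bears a methyl group. The third neighbour of C8 is N2, the inner end of the azide chain N2, N7, N3, and N3 is the terminal nitrogen with the formal negative charge.

Now turn to the right-hand side. The product holds a five-membered ring of one carbon and four nitrogens. What must change? N4-N3 is the new bond, C8-N2 rises to a double bond, and N4-C8 and N2-N7 each drop to a single bond. The step drawn here, read from left to right, is an azide-tetrazole ring closure.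

Three questions stand open for you. How high is the barrier to this closure? From which point do you count it? And how much does the number depend on the level of theory you ask?

What follows is electronic energy at ωB97M-V/def2-TZVP on geometries from B3LYP-D3(BJ)/def2-SVP in the gas phase wherever nothing else is named, with each barrier counted from the reactant at its lowest located minimum. Counted that way, the closure needs a 13.9 kcal/mol barrier in electronic energy above the reactant at its lowest located minimum at ωB97M-V/def2-TZVP//B3LYP-D3(BJ)/def2-SVP in the gas phase. What other zero can you take? The path has a reactant end with a minimum of its own. For that zero, the calculation has a 13.9 kcal/mol barrier in electronic energy above the minimum at the reactant end of the path at ωB97M-V/def2-TZVP//B3LYP-D3(BJ)/def2-SVP in the gas phase.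

Now keep the geometries fixed and change only the level. The barrier in electronic energy above the reactant at its lowest located minimum in the gas phase, always with the saddle point and the minima on both sides as optimised at B3LYP-D3(BJ)/def2-SVP, comes to 13.0 kcal/mol at B3LYP-D3(BJ)/def2-SVP, 11.5 kcal/mol at B3LYP-D3(BJ)/6-31G(d), 15.7 kcal/mol at M06-2X/6-311+G(d,p), 15.2 kcal/mol at ωB97X-D/def2-TZVP and 13.9 kcal/mol at ωB97M-V/def2-TZVP. How far does each new level move the number away from the level of the geometries? For the first comparison, in electronic energy in the gas phase, the change from B3LYP-D3(BJ)/def2-SVP to B3LYP-D3(BJ)/6-31G(d)//B3LYP-D3(BJ)/def2-SVP lowers the barrier, counted from the reactant at its lowest located minimum, by 1.4 kcal/mol. For the second, in electronic energy in the gas phase, the change from B3LYP-D3(BJ)/def2-SVP to M06-2X/6-311+G(d,p)//B3LYP-D3(BJ)/def2-SVP raises the barrier, counted from the reactant at its lowest located minimum, by 2.7 kcal/mol. For the third, in electronic energy in the gas phase, the change from B3LYP-D3(BJ)/def2-SVP to ωB97X-D/def2-TZVP//B3LYP-D3(BJ)/def2-SVP raises the barrier, counted from the reactant at its lowest located minimum, by 2.3 kcal/mol.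

Last, put a continuum around the molecule. Begin with this case: going from the gas phase to a conductor-like polarizable continuum model of acetonitrile at B3LYP-D3(BJ)/def2-SVP, in electronic energy, moves the barrier, counted from the reactant at its lowest located minimum, by 0.4 kcal/mol, which counts as about the same. Next, going from the gas phase to a conductor-like polarizable continuum model of toluene at B3LYP-D3(BJ)/def2-SVP, in electronic energy, moves the barrier, counted from the reactant at its lowest located minimum, by 0.2 kcal/mol, which counts as about the same. Then going from the gas phase to the SMD (solvation model based on density) continuum model of toluene at B3LYP-D3(BJ)/def2-SVP, in electronic energy, moves the barrier, counted from the reactant at its lowest located minimum, by 0.8 kcal/mol, which counts as about the same.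

Where does the step lead? The path ends with a reaction energy of -18.1 kcal/mol in electronic energy between the minima at the two ends of the path at B3LYP-D3(BJ)/def2-SVP in the gas phase. The closure carries a reaction energy of -23.2 kcal/mol in electronic energy between the minima at the two ends of the path at ωB97M-V/def2-TZVP//B3LYP-D3(BJ)/def2-SVP in the gas phase.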